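The ring of atoms in which the bonds change belongs to the saddle point of this step, `[H]/N=[C:8](/[NH2:5])[CH2:3]C(C)(N)N>>CC(N)(N)[CH3:3].N=[C:8]=[NH:5]`, and it holds four atoms: C3, C8, N5 and H5. In this step, as in every member of its class, a carbon-hydrogen bond forms, a carbon-carbon bond breaks, a hydrogen-nitrogen bond breaks and a carbon-nitrogen single bond becomes a double bond; the members are steps that start from one molecule, all from two public data sets and recomputed here. In the steps of one class the same bonds change and the same ones share an atom; the members have at most 9 non-hydrogen atoms.

The reactant, `[H]/N=[C:8](/[NH2:5])[CH2:3]C(C)(N)N`, is a single open-chain amidine. Its amidine carbon, C8, carries three groups: an imine nitrogen with one hydrogen, the amino nitrogen N5, and the methylene carbon C3. The imine nitrogen is joined to C8 by a double bond, N5 by a single bond. N5 bears two hydrogens, and H5 is one of them. C3 bears two hydrogens of its own and joins C8 to a saturated carbon that holds a methyl group and two amino groups. In the step, C3-C8 breaks and the one molecule comes apart into two. N5-H5 breaks and C3-H5 forms. C8-N5 rises to a double bond. The new C3-H5 bond makes C3 the carbon of a methyl group in `CC(C)(N)N`, a propane with two amino groups on its middle carbon. In the second product, the carbodiimide `N=[C:8]=[NH:5]`, C8 bears two double bonds to nitrogen and N5 bears one hydrogen.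

Measured from the minimum at the reactant end of the path, the two barriers share one level, B3LYP-D3(BJ)/def2-SVP, which also gave geometries and harmonic frequencies; the gas counts as ideal, 1 atm, 298.15 K; in this class one molecule passes through the saddle point. Zero-point energy, thermal enthalpy and entropy all change on the way up; the first two changes, and minus the temperature times the third, make the electronic barrier a free energy of activation. This step's barrier is 95.1 kcal/mol in electronic energy and 87.0 kcal/mol in free energy: a correction of -8.1 kcal/mol. Taken alone the entropy term amounts to -1.2 kcal/mol; with one molecule, translation is kept and rotation nearly so, and what changes is vibration. 163 of this class's steps give a median correction of -5.2 kcal/mol; their middle four fifths span -7.4 kcal/mol to -3.5 kcal/mol; the step told here lies under that range. With only the electronic barrier of a further step in hand: take off 5.2 kcal/mol, keep 2.2 kcal/mol as margin; at least four of five counted steps lay inside. For this step the median correction gives 89.9 kcal/mol, the computed barrier 87.0 kcal/mol: a gap of 2.9 kcal/mol, outside the margin.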